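Which bonds change in this step, and what margin belongs to its computed barrier? In the reaction as drawn, `[F:9][C:2][F:6].CC(C)(c1ccc(C#N)cc1)[C:4]#[CH:1]>>CC(C)(c1ccc(C#N)cc1)[C:4]1=[CH:1][C@@:2]1([F:9])[F:6]`, two fluorine atoms, F9 and F6, sit on the reacting carbon C2, a hydrogen sits on C1, and C4 bears a carbon with two methyl groups and a benzene ring. As drawn, from left to right, this step is an addition of a singlet carbene to an alkyne (a cyclopropene forms). The carbene, `[F:9][C:2][F:6]`, is difluorocarbene, and C2 is bonded to F9 and F6 and to no other atom. The alkyne, `[CH:1]#[C:4]C(C)(C)c1ccc(C#N)cc1`, is a terminal alkyne: C1 stands at the end of the chain and is joined to C4 by the triple bond. C4 bears no hydrogen. The carbon attached to C4 bears none either: its four neighbours are C4, the two methyl carbons and a carbon of the benzene ring. That ring has two substituents, this carbon and a cyano group, and they stand para to each other. The bond C2-C1 forms, the bond C2-C4 forms, and C1-C4 drops to a double bond. Both new bonds end at the one carbon C2. The product, `CC(C)([C:4]1=[CH:1][C:2]1([F:9])[F:6])c1ccc(C#N)cc1`, holds a three-membered ring of C1, C2 and C4, with C2 as its saturated carbon. Every barrier is taken from the separated molecules; the geometries are those optimised in the gas phase, and a solvent model enters by single-point energies on them; barriers are told in electronic energy, at B3LYP-D3(BJ)/def2-SVP. In the gas phase this step's barrier is 3.7 kcal/mol; in a conductor-like polarizable continuum model of toluene it is 4.4 kcal/mol: the change of medium shifts the barrier by +0.7 kcal/mol. With 101 steps of this class counted, the median of the shifts is +0.7 kcal/mol, and +0.5 kcal/mol to +1.0 kcal/mol is the span of eight in ten; this step is one of the counted; it lies within that span. With a further step of the class in view, the class's rule gives that step's barrier in the conductor-like model of toluene as the one in the gas phase plus 0.7 kcal/mol, in most cases within 0.3 kcal/mol (so far does the span reach from its median); what the margin covers is the shift's spread among the counted steps, not a model's error. For the step at hand, 3.7 kcal/mol plus 0.7 kcal/mol gives 4.4 kcal/mol, the very value computed in the conductor-like model of toluene, to the tenth; had nothing been added, 0.7 kcal/mol would lie between the two.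

How often such an estimate holds was counted on some computed cases of the class; for further cases it may hold less often.

On the same geometries the more reliable ωB97M-V/def2-TZVP gives this step a gas-phase barrier of 11.0 kcal/mol.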